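Start with the groups on the reacting atoms in this reaction, just as you see them drawn: `CC(=O)[N-:2]/[N+:9](C)=[N:6]/C(F)(F)F.CS[C:4]#[CH:8]>>CS[C:4]1=[CH:8][N:2](C(C)=O)[N:9](C)[N:6]1C(F)(F)F`. What sits on the three nitrogens of `CC(=O)[N-:2]/[N+:9](C)=[N:6]/C(F)(F)F`? N2 carries an acetyl group, bound through its carbonyl carbon, and it bears the formal negative charge. N9, in the middle of the chain, carries a methyl group and bears the formal positive charge. N6, at the other end, carries a trifluoromethyl group and is joined to N9 by a double bond.

Now the other partner, `[CH:8]#[C:4]SC`. What is on its triple bond? C4 carries a sulfur atom, and that sulfur carries a methyl group. C8 carries a single hydrogen.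

Which end meets which? You can read that off the product, `CS[C:4]1=[CH:8][N:2](C(C)=O)[N:9](C)[N:6]1C(F)(F)F`. There N6 is bonded to C4, and N2 is bonded to C8. The nitrogen with the trifluoromethyl group therefore stands next to the carbon with the sulfur, and the nitrogen with the acetyl group stands next to the carbon with the hydrogen. Count around the ring of the product: C4, C8, N2, N9, N6, five atoms in all. What leaves? Nothing does. The acetyl group stays on N2, the methyl group on N9, the trifluoromethyl group on N6, the sulfur on C4 and the hydrogen on C8. The formal charges are gone from the drawing of the product.

What must happen to the bonds? Two bonds form in the same step, N6-C4 and N2-C8. N6-N9 drops to a single bond, and C4-C8 drops to a double bond. At the transition state the reacting atoms form a ring of five atoms. How high is the barrier to reach it?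

Each number in a solvent rests on single points at the gas-phase geometries, in electronic energy at B3LYP-D3(BJ)/def2-SVP, and is set against the gas phase; the barrier is counted from the complex of the two partners; up to 0.5 kcal/mol counts as about the same. The calculation finds a barrier of 16.0 kcal/mol in the gas phase. With the conductor-like model, acetonitrile raises the barrier by 1.7 kcal/mol; toluene raises it by 0.9 kcal/mol. With SMD, acetonitrile raises the barrier by 1.5 kcal/mol; toluene raises it by 0.1 kcal/mol: the second counts as about the same as in the gas phase. The two continuum models part most for toluene: SMD gives a barrier 0.8 kcal/mol lower than the conductor-like model. By charge is meant the IAO charge. The labelled atoms are the three chain nitrogens N2, N9 and N6 and the two carbons C4 and C8 of the triple bond as drawn; at them N6-C4 and N2-C8 form, N6-N9 drops to a single bond and C4-C8 drops to a double bond. The labelled atoms bear 0.29 e less charge, whatever its sign, at the transition state than at the reactant end of the path. Of every 100 steps computed alike whose labelled atoms bear over 0.10 e less charge, signs aside, at the transition state, acetonitrile in the conductor-like model lowers the barrier in 31, leaves it about the same in 35 and raises it in 34: this step is one of the 34 with the higher barrier; in SMD acetonitrile raises this step's barrier.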